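`COC(OC)/[C:6](=[CH:1]/[CH:5]=[CH2:4])[CH:9]=[CH2:8]`

Notes on this ring closure, for later. The one substituent on the carbon chain is a dimethyl acetal group, a carbon carrying one hydrogen and two methoxy groups, and it stands on C6: `COC(OC)/[C:6](=[CH:1]/[CH:5]=[CH2:4])[CH:9]=[CH2:8]>>COC(OC)[C:6]1=[CH:9][CH2:8][CH2:4][CH:5]=[CH:1]1`.

Read the chain from one end: C4, C5, C1, C6, C9, C8. That is six carbons in a row, with three double bonds, C4-C5, C1-C6 and C9-C8, alternating with two single bonds, C5-C1 and C6-C9. So the reactant is a hexatriene with its acetal group on an inner carbon of the chain. C4 and C8 are the two ends, each a bare methylene end with two hydrogens and no substituent. C5, C1 and C9 carry one hydrogen each. The acetal group therefore sits directly on neither reacting end: C6 lies two bonds from C8 and three bonds from C4. The double bond in the middle has a drawn geometry too: across C1-C6, C5 and C9 stand on the same side, and the acetal group stands opposite C5.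

Join C4 to C8 and the chain becomes a ring of six carbons. Nothing leaves and nothing is added, so reactant and product are isomers. The count balances: three double bonds on the left, two on the right plus the new C4-C8 bond. In the product, C4 and C8 are methylene carbons next to each other in the ring. The acetal group stays on C6, outside the ring, and its own bonds are untouched.

What barrier does this ring closure have?

Energies are electronic, at B3LYP-D3(BJ)/def2-SVP; the barrier is counted from the minimum at the reactant end of the path; each number in a solvent rests on single points at the gas-phase geometries and is set against the gas phase; 0.5 kcal/mol or less counts as about the same. For this ring closure the calculation finds a barrier of 18.6 kcal/mol in the gas phase. With the conductor-like model, acetonitrile lowers the barrier by 0.3 kcal/mol; toluene lowers it by 0.1 kcal/mol: both count as about the same as in the gas phase. With SMD, acetonitrile lowers the barrier by 0.7 kcal/mol; toluene lowers it by 0.5 kcal/mol: the second counts as about the same as in the gas phase. For each solvent the two continuum models, the conductor-like one and SMD, give barriers within 0.5 kcal/mol of each other. The charges are IAO charges.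

The labelled atoms are the six chain carbons as drawn: C4-C8 forms, C5-C1 and C6-C9 rise to double bonds, and C4-C5, C1-C6 and C9-C8 drop to single bonds. Signs aside, the labelled atoms bear about as much charge at the transition state as at the reactant end of the path. Take 100 steps computed alike whose labelled atoms bear about as much charge, signs aside, at the transition state: acetonitrile in the conductor-like model lowers the barrier in 51 of them, leaves it about the same in 33 and raises it in 16; this step is among the 33 with about the same barrier; in SMD acetonitrile lowers this step's barrier.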